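Look at the ring with me, as somebody with nothing but the drawing would. The forecaster thought at once of a five-membered ring falling apart into two fragments. The starting material is `C1CC[C:7]2(C1)[O:8][O:4][O:6][CH2:5]2`: a ring of three oxygens and two carbons, spiro-joined at C7 to a cyclopentane. On the product side you find `[O:6]=[CH2:5]` and `C1CC[C:7](=[O+:8][O-:4])C1`. Two ring bonds are given up. C7-C5 breaks, and O4-O6 breaks.

How did the reasoning go from there? The forecaster reasoned that the peroxide bond is weak, and it reasoned that this should keep the barrier down. The forecaster argued that the two alkyl arms on C7 should support positive character growing at that carbon, which it thought would help as well. On geometry, the forecaster expected the oxygen-oxygen bond to be the more stretched of the two at the saddle point, while the carbon-carbon bond was expected to be a little behind it. The forecaster assumed that the reaction costs only slightly in energy, so the transition state should stand about midway between ring and fragments.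

Now the calculation, and the geometry comes before any energy. Where does the carbon-carbon bond start? The optimised path begins with C7-C5 at 1.56 Å at the reactant end of the path, and at the top of the path you find C7-C5 at 1.86 Å at the transition state. For this distance, the forecast of 2.05 Å for C7-C5 was 0.19 Å too long. Turn to the peroxide bond. It sets out with O4-O6 at 1.44 Å at the reactant end of the path and reaches the saddle point with O4-O6 at 2.10 Å at the transition state. The forecast of 2.20 Å for O4-O6 was 0.10 Å too long, which counts as a hit.

Lengths are one measure of progress; bond orders are another. A word on terms: by bond order is meant the Wiberg bond order in the IAO basis, by charge the IAO charge, at B3LYP-D3(BJ)/def2-SVP. How far has each bond come? In the computed structure C7-C5 has made 45% of its change in bond order at the transition state, whereas O4-O6 has made 68% of its change in bond order. You can also read it bond against bond: the bond order of O4-O6 at the transition state, 0.35, is smaller than that of C7-C5, 0.53. And on average the two breaking bonds stand at 56% of their change in bond order at the transition state. On where the saddle point stands along the way: the blind forecast that the transition state would be central holds: the saddle point is central.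

That leaves the height of the climb. You need the convention once: energies are given in electronic energy at ωB97M-V/def2-TZVP//B3LYP-D3(BJ)/def2-SVP in the gas phase, unless something else is named, and a barrier is counted from the reactant at its lowest located minimum. The two sides of the reaction are separated by a 2.1 kcal/mol reaction energy in electronic energy between the separate, relaxed molecules of the two sides at ωB97M-V/def2-TZVP//B3LYP-D3(BJ)/def2-SVP in the gas phase. How high is the saddle point, then? The ring opening comes out with a barrier of 23.5 kcal/mol in electronic energy above the reactant at its lowest located minimum at ωB97M-V/def2-TZVP//B3LYP-D3(BJ)/def2-SVP in the gas phase. As to that height, the blind forecast of 16.0 kcal/mol for the barrier in electronic energy above the reactant at its lowest located minimum at ωB97M-V/def2-TZVP//B3LYP-D3(BJ)/def2-SVP in the gas phase was 7.5 kcal/mol too low. ωB97M-V/def2-TZVP puts the barriers of this class too high, and here B3LYP-D3(BJ)/def2-SVP happens to be the better guide: in the gas phase it gives this step an electronic barrier of 13.9 kcal/mol above the reactant at its lowest located minimum.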